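I start with the drawing: `C/[CH:9]=[CH:8]\[CH:5]=[CH2:4].FC(F)(F)c1cccc([CH:7]=[O:2])c1>>C[C@@H:9]1[CH:8]=[CH:5][CH2:4][O:2][C@@H:7]1c1cccc(C(F)(F)F)c1`. The forecaster thought at once that this carbonyl group would be a poor partner for the diene.

As drawn, from left to right, this step is a hetero-Diels-Alder reaction of a diene with a heterodienophile. Partner A is `[CH2:4]=[CH:5]/[CH:8]=[CH:9]\C`, which bears C4, C5, C8 and C9, and partner B is `[O:2]=[CH:7]c1cccc(C(F)(F)F)c1`, which bears O2 and C7.

I read the atoms off the structures before anything else. C9 carries the methyl group. C7 carries the aryl ring, and that ring carries the trifluoromethyl group. Two bonds must form, C9-C7 and C4-O2. A six-membered ring closes, and it runs through C9, C8, C5, C4, O2 and C7. C8-C5 rises to a double bond. C9-C8 drops to a single bond. C5-C4 drops to a single bond. C7-O2 drops to a single bond. That settles the bookkeeping.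

Now the reasoning from the structures alone. The forecaster reasoned that nothing would activate the oxygen. It expected the methyl group on C9 to make the cyclic geometry costly to reach. It argued that both ends of the new carbon-carbon bond would carry substituents, and that this bond would be stretched. The forecaster concluded that these costs would fix the height of the barrier. The forecaster expected the carbonyl oxygen to engage late. It reasoned that C4-O2 would stay clearly longer than C9-C7. The forecaster judged that both bonds would be short of their final lengths and yet substantially developed, and that the transition state would be central.

I commit to the questions in that order. The height comes up now, and I fix the terms for it. Unless something else is named, an energy here is an electronic energy at ωB97X-D/def2-TZVP on geometries from B3LYP-D3(BJ)/def2-SVP in the gas phase and a barrier is counted from the separated molecules. On the geometries optimised at B3LYP-D3(BJ)/def2-SVP, the saddle point's and those of the minima on both sides, the barrier in electronic energy above the separated molecules in the gas phase comes to 25.5 kcal/mol at B3LYP-D3(BJ)/def2-SVP, 24.9 kcal/mol at B3LYP-D3(BJ)/6-31G(d), 28.6 kcal/mol at M06-2X/6-311+G(d,p), 27.1 kcal/mol at M06-2X/6-31G(d) and 32.7 kcal/mol at ωB97X-D/def2-TZVP. The blind forecast of 32.0 kcal/mol for the barrier in electronic energy above the separated molecules at ωB97X-D/def2-TZVP//B3LYP-D3(BJ)/def2-SVP in the gas phase turned out 0.7 kcal/mol too low, which counts as a hit.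

I note the far end of the step too. The calculation arrives at a -23.0 kcal/mol reaction energy between the separate, relaxed molecules of the two sides, in electronic energy at ωB97X-D/def2-TZVP//B3LYP-D3(BJ)/def2-SVP in the gas phase. The path runs in one stage.

What do the frontier orbitals say? Here the gap from the HOMO of partner A to the LUMO of partner B at B3LYP-D3(BJ)/def2-SVP, 4.0 eV, is smaller than the gap from the HOMO of partner B to the LUMO of partner A at B3LYP-D3(BJ)/def2-SVP, 6.7 eV.

Now the geometry. The saddle point has a single imaginary frequency of 521i cm-1. I take the carbon-carbon contact next. The optimised structure has C9-C7 at 2.14 Å at the transition state. The forecast of 2.05 Å for C9-C7 turned out 0.09 Å too short, which counts as a hit.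

On to the contact at oxygen. The same structure places C4-O2 at 1.95 Å. The forecast of 2.35 Å for C4-O2 turned out 0.40 Å too long. The finished ring carries C9-C7 at 1.55 Å at the product end of the path and C4-O2 at 1.41 Å.

How far have the bonds come? Charges are IAO charges and bond orders are Wiberg bond orders in the IAO basis, at B3LYP-D3(BJ)/def2-SVP. The saddle point carries a bond order of 0.42 for C9-C7 at the transition state and a bond order of 0.42 for C4-O2. The diene skeleton shows a bond order of 1.47 for C8-C5, a bond order of 1.36 for C9-C8 and a bond order of 1.40 for C5-C4. The carbonyl group shows a bond order of 1.40 for C7-O2.

Charge crosses between the molecules as well. In the computed structure, partner A has given up 0.22 e of charge at the transition state, and partner B has taken up 0.22 e of charge at the transition state.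

One more reading on progress. The two forming bonds have made 43% of their change in bond order on average at the transition state. The two contacts also give a synchronicity of 1.00 at the transition state. The blind forecast that the transition state would be central holds: the saddle point is central.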